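A: Look at what sits on the reacting atoms in `[H]/[N:6]=[N:4]/[CH:8](C)[CH:3]=O>>C/[CH:8]=[N:4]/[NH:6][CH:3]=O`. C8 carries a methyl group, a hydrogen and the formyl carbon C3, and it is bonded to N4. N4 is doubly bonded to N6, and N6 carries a single hydrogen.

B: So the formyl carbon leaves C8 and ends up on N6?

A: Yes. C3-N6 forms and C8-C3 breaks, while C8-N4 rises to a double bond and N4-N6 drops to a single bond. At the transition state, C3, C8, N4 and N6 make up a ring of four atoms.

B: What would one expect from the structures alone?

A: The forecaster reasoned that the lone pair of N6 should be the natural nucleophile toward the empty orbital of C3. C3-N6 should therefore change before C8-C3. The carbonyl oxygen would carry extra negative charge, and C8 would take on some positive character.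

B: And the barrier?

A: The forecaster expected poor orbital overlap for a carbon group migrating across four atoms with one lone pair as its driving nucleophile.

B: Where would the transition state fall, and what shape would the path have?

A: The forecaster reasoned that trading the weak nitrogen-nitrogen double bond for a carbon-nitrogen double bond should make the step strongly downhill. A step like that should have its transition state near the middle. The forecaster pictured one continuous motion through a single transition state with no hidden intermediate.

B: Now the calculation. On what footing do we read it?

A: For everything that comes, energies are given in electronic energy at B3LYP-D3(BJ)/def2-SVP in the gas phase, unless something else is named, and a barrier is counted from the minimum at the reactant end of the path. Likewise, by bond order is meant the Wiberg bond order in the IAO basis, by charge the IAO charge.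

B: How far apart are C3 and N6 at the opening of the stretch, and how long is C8-C3?

A: 2% into the stretch of the path in which the bonds change, the electronic energy at B3LYP-D3(BJ)/def2-SVP in the gas phase stands at 14.6 kcal/mol above the minimum at the reactant end of the path; C3-N6 is 2.19 Å long (bond order 0.10), C8-C3 is 1.60 Å long (0.90).

B: How high is the top of the path?

A: The calculation finds a barrier in electronic energy above the minimum at the reactant end of the path at B3LYP-D3(BJ)/def2-SVP in the gas phase that comes to 50.7 kcal/mol. Beside it stands a barrier in electronic energy above the minimum at the reactant end of the path at ωB97M-V/def2-TZVP//B3LYP-D3(BJ)/def2-SVP in the gas phase that comes to 56.0 kcal/mol. The blind forecast of 36.0 kcal/mol for the barrier in electronic energy above the minimum at the reactant end of the path at B3LYP-D3(BJ)/def2-SVP in the gas phase lies 14.7 kcal/mol under the calculated value.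

B: Where does the transition state lie?

A: The transition state comes at 49% of the stretch of the path in which the bonds change. The blind forecast that the transition state would be central holds: judged by how far the bond changes have come, the transition state is central.

B: Do C3-N6 and C8-C3 change together or one after the other?

A: C3-N6 reaches half of its change at 45% of the stretch of the path in which the bonds change; C8-C3 reaches half of its change at 49% of that stretch. As to the sequence, the blind forecast that C3-N6 would change before C8-C3 along the path does not hold: along the path C3-N6 and C8-C3 change together.

B: How many stages does the path have?

A: The forecast that the path would run in one stage holds: the path has a single stage.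

B: And C3-N6 and C8-C3 near the close of that stretch?

A: 99% into the stretch of the path in which the bonds change, the electronic energy at B3LYP-D3(BJ)/def2-SVP in the gas phase stands at 8.1 kcal/mol above the minimum at the reactant end of the path; C3-N6 is 1.41 Å long (bond order 1.10), C8-C3 is 2.51 Å long (0.04). At 99% of that stretch the path is not yet at its end: the energy there lies 33.5 kcal/mol above the minimum at the product end of the path. The step has a reaction energy of -25.4 kcal/mol in electronic energy between the minima at the two ends of the path at B3LYP-D3(BJ)/def2-SVP in the gas phase.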